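Reactant end of the path, for my own reference: every bond here stands as drawn on the left of this step, `C[N:6]=[N+:3]=[N-:4].COC[C:7]1=[CH:9]CCC1>>COC[C@@:7]12CCC[C@@H:9]1[N:6](C)[N:3]=[N:4]2`.

The step drawn here, read from left to right, is a 1,3-dipolar cycloaddition of an azide to an alkene.

Reading the labels on the left. The azide is a chain of three nitrogens, N6, N3 and N4, with a methyl group on N6, a formal positive charge on N3 and a formal negative charge on N4. The other partner is a five-membered carbon ring whose only double bond is C9-C7. C7 carries the methoxymethyl side chain and has no hydrogen, while C9 carries one hydrogen. C7 and C9 each have one further ring neighbour, a methylene carbon.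

Now the right side. Two bonds form: N6-C9 and N4-C7. The two ends of the nitrogen chain each land on a carbon of the old double bond, and a new five-membered ring closes through N6, N3, N4, C7 and C9. That ring shares C9-C7 with the carbon ring. C9-C7 drops to a single bond, and so does N6-N3. N3-N4 is drawn double on both sides. N6 now holds three single bonds, to its methyl group, N3 and C9. C7 has four neighbours, none of them hydrogen. The drawn charges are gone on the right.

Two conventions for the numbers. For the energies, the setting, unless another is named: electronic energy, B3LYP-D3(BJ)/def2-SVP, the gas phase, with a barrier measured from the complex of the two partners. For the bonds, charges are IAO charges and bond orders are Wiberg bond orders in the IAO basis.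

Look at N6-C9 and N4-C7: at 2% of the stretch of the path in which the bonds change, the electronic energy at B3LYP-D3(BJ)/def2-SVP in the gas phase is 9.4 kcal/mol above the complex of the two partners, with N6-C9 at 2.54 Å (bond order 0.06), N4-C7 at 2.59 Å (0.05).

Where does the transition state lie? The transition state comes at 40% of the stretch of the path in which the bonds change.

What do N6-C9 and N4-C7 look like there? At 40% of the stretch of the path in which the bonds change, the electronic energy at B3LYP-D3(BJ)/def2-SVP in the gas phase is 17.0 kcal/mol above the complex of the two partners, with N6-C9 at 2.19 Å (bond order 0.30), N4-C7 at 2.17 Å (0.32).

How high is the barrier? The climb comes out as a barrier of 17.0 kcal/mol above the complex of the two partners, in electronic energy at B3LYP-D3(BJ)/def2-SVP in the gas phase. Next to it stands a barrier of 21.8 kcal/mol above the complex of the two partners, in electronic energy at ωB97M-V/def2-TZVP//B3LYP-D3(BJ)/def2-SVP in the gas phase.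

How far have the bond changes come at that saddle point? Judged by how far the bond changes have come at the transition state, 32% on average (under 40% early, over 60% late), the transition state is early; the per cent of the stretch says where it lies on the way, which is another measure.

The path has a single stage.

Back to N6-C9 and N4-C7: at 96% of the stretch of the path in which the bonds change, the electronic energy at B3LYP-D3(BJ)/def2-SVP in the gas phase is 16.0 kcal/mol below the complex of the two partners, with N6-C9 at 1.60 Å (bond order 0.89), N4-C7 at 1.60 Å (0.90).

At 96% of that stretch the path is not yet at its end: the energy there lies 10.4 kcal/mol above the minimum at the product end of the path.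

For the whole step, the calculation finds a reaction energy of -26.4 kcal/mol between the minima at the two ends of the path, in electronic energy at B3LYP-D3(BJ)/def2-SVP in the gas phase.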